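Let me work this through, one step at a time. The forecaster could see the structures, the bonds that change, the level and the medium. It could see no number of the calculation. I begin where it began, with the drawing: `COC(OC)/C(C)=[C:9]1/[CH2:4][C:8](=O)[O:6]1>>COC(OC)C(C)=[C:9]=[O:6].O=[C:8]=[CH2:4]`.

The step drawn here, read from left to right, is a [2+2] cycloreversion of a 4-alkylidene beta-lactone to two ketenes.

I read the left side. The ring has four atoms: C9, C4, C8 and O6. C8 carries the carbonyl oxygen. C9 carries an exocyclic double bond to a carbon that bears a methyl group and a dimethoxymethyl group. Both groups stay intact on the two sides of the arrow. Two ring bonds break, C4-C9 and C8-O6. C4-C8 rises to a double bond, and O6-C9 rises to a double bond. C8 and C4 leave as the plain ketene. C9 and O6 leave as the substituted one.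

I turn to what the forecaster reasoned. The forecaster reasoned that two sigma bonds would have to break in one event. It thought a thermal four-center path of this type would be symmetry-disfavored. It expected help from the exocyclic alkene and the carbonyl at C8, since the product pi systems would already be partly in place. It expected a barrier typical of such fragmentations. It also expected the step to cost energy overall, since two fragments would form from one molecule. It concluded that the transition state should lie midway. It pictured both ring bonds stretched at the saddle point. It expected C8-O6 to stay shorter there than C4-C9.

Now the geometry, one bond at a time. I take the carbon-carbon bond of the ring. The optimised reactant has C4-C9 measuring 1.51 Å at the reactant end of the path. The saddle point has C4-C9 measuring 1.66 Å at the transition state. The forecast of 2.05 Å for C4-C9 is 0.39 Å longer than the calculated value.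

Next, the carbon-oxygen bond of the ring. The optimised reactant has C8-O6 measuring 1.39 Å at the reactant end of the path. The saddle point has C8-O6 measuring 2.43 Å at the transition state. The forecast of 1.95 Å for C8-O6 is 0.48 Å shorter than the calculated value.

I need one convention now: by bond order is meant the Wiberg bond order in the IAO basis, by charge the IAO charge, at B3LYP-D3(BJ)/def2-SVP. How far has each bond come? The saddle point carries a bond order of 0.71 for C4-C9 at the transition state and a bond order of 0.14 for C8-O6. The two bonds of the ketenes show a bond order of 1.22 for C4-C8 and a bond order of 1.46 for O6-C9. C4-C9 stands at 30% of its change in bond order. C8-O6 stands at 86% of its change in bond order. On average the two breaking bonds stand at 58% of their change in bond order. The blind forecast that the transition state would be central holds: the transition state is central.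

And the sequence along the path? Along the path C8-O6 changes before C4-C9. The path runs in one stage. The saddle point has a synchronicity of 0.51 at the transition state.

That leaves the energy. Barriers are counted from the reactant at its lowest located minimum; unless something else is named they are given in enthalpy, in the gas phase, at ωB97M-V/def2-TZVP//B3LYP-D3(BJ)/def2-SVP. For the end points I write down a reaction energy of 26.9 kcal/mol in enthalpy between the separate, relaxed molecules of the two sides at ωB97M-V/def2-TZVP//B3LYP-D3(BJ)/def2-SVP in the gas phase. Now the climb itself. With the saddle point and the minima on both sides kept as optimised at B3LYP-D3(BJ)/def2-SVP, the barrier in enthalpy above the reactant at its lowest located minimum in the gas phase comes to 49.0 kcal/mol at B3LYP-D3(BJ)/def2-SVP, 50.0 kcal/mol at M06-2X/def2-TZVP, 55.5 kcal/mol at ωB97X-D/def2-SVP, 50.9 kcal/mol at ωB97X-D/def2-TZVP and 50.6 kcal/mol at ωB97M-V/def2-TZVP. The blind forecast of 48.0 kcal/mol for the barrier in enthalpy above the reactant at its lowest located minimum at ωB97M-V/def2-TZVP//B3LYP-D3(BJ)/def2-SVP in the gas phase lies 2.6 kcal/mol under the calculated value.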